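What does the barrier of this step do when the calculation behind it changes, and how much room do I leave for a next step of the same class?

Start with the structures as drawn, and with what sits on the atoms that react: `COC[C:6]([CH:8]=[CH2:9])=[N+:1]=[N-:2]>>COC[C:6]1=[CH:8][CH2:9][N:2]=[N:1]1`. The step drawn here, read from left to right, is a 1,5-electrocyclisation of a vinyldiazo compound to a 3H-pyrazole.

Look at C6 in the reactant. It bears no hydrogen and has three neighbours: the methylene of a methoxymethyl group, the vinyl carbon C8, and N1 of the diazo group. The diazo group runs from C6 through N1 to N2, with the formal positive charge on N1 and the formal negative charge on N2, the end atom of that group. The vinyl group runs from C6 through C8 to C9: C8 bears one hydrogen and C9, the end atom of that group, bears two. The methoxymethyl group is joined to C6 by its methylene, and its oxygen carries a methyl group.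

Now the changes. C9-N2 forms, and it is the one new bond, joining the end of the vinyl group to the end of the diazo group. C9-C8 and C6-N1 drop to single bonds, and C8-C6 rises to a double bond. N1 and N2 are drawn with a double bond on both sides of the arrow, and the formal charges are gone on the right. The product holds a new five-membered ring of C6, C8, C9, N2 and N1, in which C9 is a methylene bound to N2, C8 keeps its one hydrogen, and C6 keeps the methoxymethyl group.

The geometries come from B3LYP-D3(BJ)/def2-SVP; the barriers, electronic energies in the gas phase, count from the reactant at its lowest located minimum. Between B3LYP-D3(BJ)/def2-SVP and B3LYP-D3(BJ)/def2-TZVP this step's barrier moves by -0.4 kcal/mol: from 25.8 kcal/mol to 25.4 kcal/mol. Eight of ten of the 54 steps of its class computed alike show a move between -0.8 kcal/mol and +0.2 kcal/mol, with a median of 0.0 kcal/mol: this step lies inside that span. Between B3LYP-D3(BJ)/def2-SVP and B3LYP-D3(BJ)/def2-TZVP the class's median move is small, 0.0 kcal/mol: on a next step of this class computed alike it is the allowance that counts: 0.8 kcal/mol around the barrier at B3LYP-D3(BJ)/def2-SVP with the median added, as in eight of ten or more of these steps. On this step itself 25.8 kcal/mol with the median added gives 25.8 kcal/mol, 0.4 kcal/mol from the 25.4 kcal/mol at B3LYP-D3(BJ)/def2-TZVP: within that allowance; with nothing added the two barriers lie 0.4 kcal/mol apart; this step is one of the 54 steps counted.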